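Let us put on the board what the forecaster could see, and what not. It had the two drawings, the list of bonds that change, and the name of the method; it had no number from any calculation. The reactant is `C=[C:6](/[C:8](O)=[N:2]/C)[CH2:9]C` and the product is `C=[C:6]=[C:8](O)[N:2](C)[CH2:9]C`.

We read the drawings ourselves. In the reactant C6 carries a terminal methylene group, the ethyl group through C9, and C8. C8 carries a hydroxyl group and is doubly bonded to N2, which bears a methyl group. In the product the ethyl group sits on N2. Between the two drawings C9-C6 breaks and C9-N2 forms. C8-C6 rises to a double bond, and C8-N2 drops to a single bond. The four atoms C9, C6, C8 and N2 make up the ring of the transition state.

Now the forecast. The forecaster reasoned that a saturated carbon would have to be shared between both termini in a tight four-centre arrangement. It reasoned that this carbon has no lone pair and no pi system to help it bridge. The barrier was therefore expected to be the cost of partly breaking a carbon-carbon sigma bond, with only weak compensation expected from the incipient bond to nitrogen. The forecaster judged that the hydroxyl group on C8 and the methyl group on N2 would change this only slightly. The forecaster thought that the product should lie above the reactant in energy. From that it inferred that the saddle point would lean to the product side, and that both partial bonds would be stretched there.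

What does the calculation give for the geometry? The saddle point shows lengths of 2.15 Å for C9-N2 and 2.40 Å for C9-C6 at the transition state. For the electronic side of the same picture we need a convention: the bond orders are of Wiberg's kind, in the IAO basis and the charges are IAO charges, at B3LYP-D3(BJ)/def2-SVP on the data set's geometries. With it the calculation gives a bond order of 0.37 for C9-N2 at the transition state and a bond order of 0.42 for C9-C6. The two bonds of the backbone come out with a bond order of 1.15 for C8-C6 and a bond order of 1.60 for C8-N2. On how far each changing bond has come: C9-N2 has made 37% of its change in bond order, and C9-C6 has made 59% of its change in bond order. On the two side by side: C9-C6 is further along than C9-N2 at the transition state. On their mean: the two forming and breaking bonds have made 48% of their change in bond order on average at the transition state. The calculation also gives a synchronicity of 0.78 at the transition state.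

Next we ask how high the saddle point stands, and for that we fix the terms: the level is B3LYP-D3/TZVP in the gas phase and the energies are given in electronic energy, unless something else is named; a barrier is counted from the reactant as the data set optimised it on its own. The RGD1 data set reports no path followed from this saddle point at a DFT level; it assigned the saddle point to this reaction with a trained classifier; the energies, at B3LYP-D3/TZVP, are the set's own, and the bond orders and charges are ours, at B3LYP-D3(BJ)/def2-SVP on the set's geometries. The calculation gives a barrier in electronic energy at B3LYP-D3/TZVP in the gas phase (above the reactant as the data set optimised it on its own) that comes to 97.1 kcal/mol. For the two sides of the reaction it gives a reaction energy in electronic energy at B3LYP-D3/TZVP in the gas phase (between the molecules of the two sides, each as the data set optimised it on its own) that comes to 32.2 kcal/mol. For the way back it gives a reverse barrier in electronic energy at B3LYP-D3/TZVP in the gas phase (above the product as the data set optimised it on its own) that comes to 64.9 kcal/mol.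

Now we go down the board item by item. On the barrier: the blind forecast of 60.0 kcal/mol for the barrier in electronic energy at B3LYP-D3/TZVP in the gas phase (above the reactant as the data set optimised it on its own) was 37.1 kcal/mol too low. On the forming bond: the blind forecast of 2.10 Å for C9-N2 at the transition state was 0.05 Å too short, which counts as a hit. On the breaking bond: the forecast of 2.20 Å for C9-C6 was 0.20 Å too short. On the position of the saddle point: the blind forecast that the transition state would be late does not hold: the transition state is central.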